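Look at the sulfur of `O=[N+]([O-])c1ccc([S-:9])cc1`: S9 carries the negative charge and sits on a benzene ring, with a nitro group in the para position. Now look at `C=C[CH2:7][Cl:2]`: C7 is a methylene carbon bearing Cl2, and its other neighbour is one end of a carbon-carbon double bond. What do you get when you set the two side by side? Here is the step: `O=[N+]([O-])c1ccc([S-:9])cc1.C=C[CH2:7][Cl:2]>>C=C[CH2:7][S:9]c1ccc([N+](=O)[O-])cc1.[Cl-:2]`. The step drawn here, read from left to right, is a bimolecular nucleophilic substitution of an alkyl halide by an anion. You can read the changes straight off the drawing: S9-C7 forms and C7-Cl2 breaks.

What would you expect from the structures alone? The forecaster reasoned that the double bond would overlap with the bonds changing at C7 and share out the partial charge there. It reasoned that the nitro group would make the sulfur less reactive than in the same anion without that group. The forecaster expected a barrier below that of a simple primary chloride and raised by the nitro group. For the whole step it reasoned that a carbon-sulfur bond would replace a carbon-chlorine bond and that the charge would move onto a small chloride strongly solvated by the continuum. The forecaster expected a clearly downhill step, though the stabilised starting anion should keep the release from being very large.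

Before any number, fix the convention: unless something else is named, barriers are counted from the separated molecules and given in electronic energy, in a conductor-like polarizable continuum model of acetonitrile, at ωB97M-V/def2-TZVP//B3LYP-D3(BJ)/ma-def2-SVP (with p functions on hydrogen); the geometries were optimised in that medium too. How high is the saddle point, then? The calculation gives a 13.2 kcal/mol barrier in electronic energy above the separated molecules at ωB97M-V/def2-TZVP//B3LYP-D3(BJ)/ma-def2-SVP (with p functions on hydrogen) in a conductor-like polarizable continuum model of acetonitrile. The blind forecast of 15.0 kcal/mol for the barrier in electronic energy above the separated molecules at ωB97M-V/def2-TZVP//B3LYP-D3(BJ)/ma-def2-SVP (with p functions on hydrogen) in a conductor-like polarizable continuum model of acetonitrile came out 1.8 kcal/mol too high, which counts as a hit.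

But is that the only number you could quote for this saddle point? Start walking through the kinds of energy. Zero-point energy is the vibrational energy that a molecule keeps even in its lowest vibrational state. Include it and you arrive at a 12.9 kcal/mol barrier in electronic energy with zero-point energy above the separated molecules at ωB97M-V/def2-TZVP//B3LYP-D3(BJ)/ma-def2-SVP (with p functions on hydrogen) in a conductor-like polarizable continuum model of acetonitrile. Your next stop is a 13.4 kcal/mol barrier in enthalpy above the separated molecules at ωB97M-V/def2-TZVP//B3LYP-D3(BJ)/ma-def2-SVP (with p functions on hydrogen) in a conductor-like polarizable continuum model of acetonitrile. After that comes a 22.4 kcal/mol barrier in free energy (harmonic, 1 atm) above the separated molecules at ωB97M-V/def2-TZVP//B3LYP-D3(BJ)/ma-def2-SVP (with p functions on hydrogen) in a conductor-like polarizable continuum model of acetonitrile. What happens when the standard state changes? Switching it brings you to a 20.5 kcal/mol barrier in free energy (harmonic, 1 M) above the separated molecules at ωB97M-V/def2-TZVP//B3LYP-D3(BJ)/ma-def2-SVP (with p functions on hydrogen) in a conductor-like polarizable continuum model of acetonitrile. And the low modes? Their treatment yields a 24.4 kcal/mol barrier in free energy (low modes after Grimme, 1 atm) above the separated molecules at ωB97M-V/def2-TZVP//B3LYP-D3(BJ)/ma-def2-SVP (with p functions on hydrogen) in a conductor-like polarizable continuum model of acetonitrile. With the other standard state, you reach a 22.5 kcal/mol barrier in free energy (low modes after Grimme, 1 M) above the separated molecules at ωB97M-V/def2-TZVP//B3LYP-D3(BJ)/ma-def2-SVP (with p functions on hydrogen) in a conductor-like polarizable continuum model of acetonitrile.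

Now move the zero. Where else can you start the count? The two partners also form a complex, and that gives you a second starting point. From there the same saddle point stands at a 17.8 kcal/mol barrier in electronic energy above the complex of the two partners at ωB97M-V/def2-TZVP//B3LYP-D3(BJ)/ma-def2-SVP (with p functions on hydrogen) in a conductor-like polarizable continuum model of acetonitrile. In free energy you find a 17.4 kcal/mol barrier in free energy (harmonic, 1 atm) above the complex of the two partners at ωB97M-V/def2-TZVP//B3LYP-D3(BJ)/ma-def2-SVP (with p functions on hydrogen) in a conductor-like polarizable continuum model of acetonitrile. Counted from the complex of the two partners the barrier in electronic energy at B3LYP-D3(BJ)/ma-def2-SVP (with p functions on hydrogen) in a conductor-like polarizable continuum model of acetonitrile is 5.5 kcal/mol higher than counted from the separated molecules. The depth of the complex is no sharp number here: in a double-zeta basis close partners borrow each other's basis functions, and that lowers both the complex and the transition state by a few kcal/mol against the separated molecules.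

Where does the step lead? The calculation finds a -21.1 kcal/mol reaction energy in electronic energy between the separate, relaxed molecules of the two sides at ωB97M-V/def2-TZVP//B3LYP-D3(BJ)/ma-def2-SVP (with p functions on hydrogen) in a conductor-like polarizable continuum model of acetonitrile. The blind forecast of -18.0 kcal/mol for the reaction energy in electronic energy between the separate, relaxed molecules of the two sides at ωB97M-V/def2-TZVP//B3LYP-D3(BJ)/ma-def2-SVP (with p functions on hydrogen) in a conductor-like polarizable continuum model of acetonitrile came out 3.1 kcal/mol too high. The path itself has a -19.5 kcal/mol reaction energy in electronic energy between the minima at the two ends of the path at ωB97M-V/def2-TZVP//B3LYP-D3(BJ)/ma-def2-SVP (with p functions on hydrogen) in a conductor-like polarizable continuum model of acetonitrile. It also shows a -19.9 kcal/mol reaction energy in electronic energy between the minima at the two ends of the path at B3LYP-D3(BJ)/ma-def2-SVP (with p functions on hydrogen) in a conductor-like polarizable continuum model of acetonitrile.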